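Question: for the rearrangement `C=c1o[c:5](=C)[c:3]([OH:8])[cH:6]1>>[H]/[O+:8]=[C-:3]\[CH:6]1C(=C)O[C:5]1=C`, how high is the barrier, how long are the two changing ring bonds at the saddle point, and where on the path does that saddle point lie?

On seeing the structures, the forecaster thought of a shift of C5 from one ring carbon to its neighbour. In the reactant `C=c1[cH:6][c:3]([OH:8])[c:5](=C)o1`, C5 is bonded to the ring oxygen, carries an exocyclic methylene group and is joined to C3, the carbon that bears the hydroxyl group O8. C6 is the ring carbon on the other side of C3. In the step C3-C5 breaks and C5-C6 forms, so the ring of five atoms contracts to a ring of four, and C3 is left outside it, bonded only to C6 and O8, as drawn in `[H]/[O+:8]=[C-:3]\[CH:6]1C(=C)O[C:5]1=C`. The three reacting carbons C3, C5 and C6 make up a ring of three atoms at the transition state.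

The forecaster reasoned that the reactant would give up the delocalization of a conjugated ring with two exocyclic double bonds. It reasoned further that the product, a small ring with a divalent carbon attached, should be much less stable than the reactant. The forecaster thought that donation from the lone pair of the hydroxyl oxygen would soften this cost without removing it. From there the forecaster concluded that the climb should be very high. The forecaster inferred that the transition state should look like the product and lie late. The new bond was expected to be already fairly short though still longer than the final ring bond, and the old bond was expected to be clearly stretched yet short of full separation.

Now the calculation, geometry to begin with. For the bond that forms, the calculation gives C5-C6 at 1.67 Å at the transition state, against C5-C6 at 1.53 Å at the product end of the path; the blind forecast of 1.80 Å for C5-C6 at the transition state is 0.13 Å longer than the calculated value and counts as a hit. For the bond that breaks, the calculation starts from C3-C5 at 1.47 Å at the reactant end of the path and gives C3-C5 at 1.81 Å at the transition state; the forecast of 2.20 Å for C3-C5 is 0.39 Å longer than the calculated value.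

The next question is how far the bonding has changed. In the analysis used, bond orders are Wiberg bond orders in the IAO basis and charges are IAO charges. By the calculation, C5-C6 stands at 71% of its change in bond order at the transition state, and C3-C5 stands at 58% of its change in bond order. As an average, the two forming and breaking bonds have made 65% of their change in bond order on average. On the position of the saddle point: the blind forecast that the transition state would be late holds: the saddle point is late.

What remains is the height of the climb. As a convention, what follows is electronic energy at B3LYP-D3(BJ)/def2-SVP in the gas phase wherever nothing else is named, with each barrier counted from the minimum at the reactant end of the path. The calculation gives a reaction energy of 82.7 kcal/mol in electronic energy between the minima at the two ends of the path at B3LYP-D3(BJ)/def2-SVP in the gas phase. For the climb itself the calculation gives a barrier of 97.1 kcal/mol in electronic energy above the minimum at the reactant end of the path at B3LYP-D3(BJ)/def2-SVP in the gas phase. On that height: the blind forecast of 58.0 kcal/mol for the barrier in electronic energy above the minimum at the reactant end of the path at B3LYP-D3(BJ)/def2-SVP in the gas phase lies 39.1 kcal/mol under the calculated value.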